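I begin with the drawing: `O=[C:3]1[CH2:2][CH:6]=[C:8]1Oc1ccccc1>>O=[C:3]=[C:8](Oc1ccccc1)[CH:6]=[CH2:2]`. A phenoxy group sits on C8, attached through its oxygen. C8 is bonded to the carbonyl carbon C3 on one side and to C6 on the other. C2 is a methylene carbon, and it stands between C3 and C6. C6 carries one hydrogen. The ring has four atoms. So the phenoxy group sits next to the carbonyl carbon, and the methylene carbon sits on the carbonyl's other side.

The step drawn here, read from left to right, is an electrocyclic ring opening of a cyclobutenone to a vinylketene.

Now I list the changes. C3-C2 breaks. C3-C8 rises to a double bond. C6-C2 rises to a double bond. C8-C6 drops to a single bond. No bond forms between atoms that were unbonded in the reactant. That leaves me with four questions. How far has the breaking bond stretched at the saddle point? How far have the other three bonds moved? Which end of the breaking bond takes up electrons? How high is the climb?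

I take the breaking bond. The path starts with C3-C2 measuring 1.56 Å at the reactant end of the path. The saddle point, with a single imaginary frequency of 617i cm-1, has C3-C2 measuring 2.16 Å at the transition state.

Next I need a measure of bonding. Charges are IAO charges and bond orders are Wiberg bond orders in the IAO basis, at B3LYP-D3(BJ)/def2-SVP. The saddle point has C3-C2 with a bond order of 0.42 at the transition state. C3-C2 has covered 59% of the way to its product bond order. I turn to the three neighbouring bonds and note C3-C8 with a bond order of 1.27, C6-C2 with a bond order of 1.37 and C8-C6 with a bond order of 1.39. The transition state is central. The path has a single stage.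

Now the two ends of the breaking bond. The methylene end has C2 with a charge of -0.29 e at the reactant end of the path, then C2 with a charge of -0.36 e at the transition state. The carbonyl end has C3 with a charge of 0.37 e at the reactant end of the path, then C3 with a charge of 0.36 e at the transition state.

I come to the energy. The setting, unless another is named: enthalpy, ωB97M-V/def2-TZVP//B3LYP-D3(BJ)/def2-SVP, the gas phase, with a barrier measured from the reactant at its lowest located minimum. The climb comes out as a 30.8 kcal/mol barrier above the reactant at its lowest located minimum, in enthalpy at ωB97M-V/def2-TZVP//B3LYP-D3(BJ)/def2-SVP in the gas phase. Where does the step end? The calculation closes it with a 6.9 kcal/mol reaction energy between the reactant and the product, each at its lowest located minimum, in enthalpy at ωB97M-V/def2-TZVP//B3LYP-D3(BJ)/def2-SVP in the gas phase.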